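Start with what is drawn in `CN[C:2](=[O:1])[C:3]#[CH:9]`. The carbonyl carbon C2 carries the oxygen O1, a methylamino group and the alkyne carbon C3. C3 is triply bonded to C9, and C9 is the end of the chain, holding the hydrogen H9. In the product `CN[C+:2]([OH:1])[C:3]#[C-:9]` that hydrogen sits on oxygen. C9-H9 breaks and O1-H9 forms in the same step. C2-O1 drops to a single bond. What is left is drawn with a positive formal charge on C2 and a negative one on C9, now bare of hydrogen. The methyl group and the nitrogen keep all their bonds.

To pass from C9 to O1, the hydrogen has to bridge the chain that runs through C3 and C2. At the saddle point the reacting atoms O1, C2, C3, C9 and H9 form a ring of five atoms. The saddle point and the minima on both sides were optimised at B3LYP-D3(BJ)/def2-SVP in the gas phase.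

Two things are open. How high is the climb for this hydrogen shift? And how much does that number move when the energies are taken again at the other levels on those geometries?

A word on conventions: unless something else is named, an energy here is an electronic energy at B3LYP-D3(BJ)/def2-SVP in the gas phase, and a barrier is counted from the minimum at the reactant end of the path.

The shifts come before the barriers themselves. Leaving out the dispersion term while keeping the basis set is the nearest change: set against B3LYP-D3(BJ)/def2-SVP, B3LYP/def2-SVP//B3LYP-D3(BJ)/def2-SVP moves the barrier, counted from the minimum at the reactant end of the path, by 0.6 kcal/mol, which counts as about the same, both in electronic energy in the gas phase. Next comes a level with another name and another basis set: set against B3LYP-D3(BJ)/def2-SVP, M06-2X/def2-TZVP//B3LYP-D3(BJ)/def2-SVP moves the barrier, counted from the minimum at the reactant end of the path, by 0.7 kcal/mol, which counts as about the same, both in electronic energy in the gas phase. For the remaining level, set against B3LYP-D3(BJ)/def2-SVP, ωB97M-V/def2-TZVP//B3LYP-D3(BJ)/def2-SVP moves the barrier, counted from the minimum at the reactant end of the path, by 0.7 kcal/mol, which counts as about the same, both in electronic energy in the gas phase.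

Now the heights of the climb, in the same order of levels: with the saddle point and the minima on both sides kept as optimised at B3LYP-D3(BJ)/def2-SVP, the barrier in electronic energy above the minimum at the reactant end of the path in the gas phase comes to 76.0 kcal/mol at B3LYP-D3(BJ)/def2-SVP, 76.6 kcal/mol at B3LYP/def2-SVP, 76.8 kcal/mol at M06-2X/def2-TZVP and 75.3 kcal/mol at ωB97M-V/def2-TZVP.

What does the product cost against the starting amide? The calculation gives a reaction energy in electronic energy between the minima at the two ends of the path at B3LYP-D3(BJ)/def2-SVP in the gas phase that comes to 43.0 kcal/mol. Next to it stands a reaction energy in electronic energy between the minima at the two ends of the path at B3LYP/def2-SVP//B3LYP-D3(BJ)/def2-SVP in the gas phase that comes to 43.4 kcal/mol. Then the calculation gives a reaction energy in electronic energy between the minima at the two ends of the path at M06-2X/def2-TZVP//B3LYP-D3(BJ)/def2-SVP in the gas phase that comes to 43.2 kcal/mol. The list closes with a reaction energy in electronic energy between the minima at the two ends of the path at ωB97M-V/def2-TZVP//B3LYP-D3(BJ)/def2-SVP in the gas phase that comes to 42.7 kcal/mol.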